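In the reactant `C[C@H:5]1[CH:2]=[C:9](OC(F)(F)F)[CH2:4][S:1]1(=O)=O`, the sulfonyl sulfur S1, with its two oxo oxygens, is bonded to two carbons of a five-membered ring. One of these, C5, is a stereocentre bearing a methyl group and a hydrogen; the other, C4, is a methylene carbon with two hydrogens. The ring double bond joins C2 and C9. C2 bears a hydrogen and is attached to C5, while C9 bears the trifluoromethoxy group and is attached to C4. The reaction as drawn is `C[C@H:5]1[CH:2]=[C:9](OC(F)(F)F)[CH2:4][S:1]1(=O)=O>>C/[CH:5]=[CH:2]/[C:9](OC(F)(F)F)=[CH2:4].O=[S:1]=O`. The step drawn here, read from left to right, is a cheletropic loss of sulfur dioxide from a 3-sulfolene to a diene.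

Two bonds break in this step, and both are carbon-sulfur bonds of the ring: C5-S1 breaks and C4-S1 breaks. S1 leaves with both of its oxygens as `O=S=O`, and the ring is gone. The remaining ring carbons stay linked in the same sequence, C5, C2, C9, C4, and no bond forms between atoms that were unconnected in the reactant. The changes within this carbon chain are changes of bond order. C5-C2 rises to a double bond, C9-C4 rises to a double bond, and C2-C9 drops to a single bond. The organic product is `[CH2:4]=[C:9](/[CH:2]=[CH:5]/C)OC(F)(F)F`, an open-chain diene. Its new C5-C2 double bond is drawn trans, with C5 bearing the methyl group and a hydrogen, so C5 is a stereocentre no longer. Its new C9-C4 double bond ends in a methylene group, and C9 keeps the trifluoromethoxy group.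

Geometries from B3LYP-D3(BJ)/def2-SVP; on them electronic energies in the gas phase, barriers from the reactant at its lowest located minimum. +4.2 kcal/mol: by so much this step's barrier moves from B3LYP-D3(BJ)/def2-SVP, 18.8 kcal/mol, to B3LYP-D3(BJ)/def2-TZVP, 23.0 kcal/mol. Over 477 steps of the class, computed alike, that change has a median of +5.2 kcal/mol; its middle eight tenths run from +3.7 kcal/mol to +6.3 kcal/mol: this step lies inside that span. The barrier at B3LYP-D3(BJ)/def2-SVP with the class's median added came within 1.5 kcal/mol of the barrier at B3LYP-D3(BJ)/def2-TZVP in eight of ten or more of these steps: allow for as much on a next step of the class. For this step the sum is 24.0 kcal/mol and the barrier at B3LYP-D3(BJ)/def2-TZVP 23.0 kcal/mol: 1.0 kcal/mol apart, within the allowance. This step's barrier is better taken from ωB97M-V/def2-TZVP, which on the same geometries gives 32.3 kcal/mol.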